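In `[H]/[N:6]=[CH:8]/[N:9]=[CH2:3]>>[N:9]1=[CH:8][NH:6][CH2:3]1` the bonds to be made and undone all lie among four atoms: C3-N6, C3-N9, C8-N9 and C8-N6.

A class means here the same pattern of bonds that form, break or change their order, between the same elements; its members are steps of two public data sets, computed anew.

What is the reactant? `[H]/[N:6]=[CH:8]/[N:9]=[CH2:3]` is an open chain of four heavy atoms, running N6, C8, N9, C3, with no ring and no formal charge. It holds two carbon-nitrogen double bonds, one between N6 and C8 and one between N9 and C3. The single bond C8-N9 joins these two double bonds.

What sits on the reacting atoms? Hydrogen and nothing else. N6 is one end of the chain and bears one hydrogen. C8 bears one hydrogen. N9 bears none. C3 is the other end of the chain, a methylene end with two hydrogens. The step has no further group on any of the four atoms.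

Which atoms meet? The two chain ends, N6 and C3, have no bond between them in the reactant. C3-N6 forms, and it is the one bond of the step marked as new.

What becomes of the bonds already there? C3-N9 drops to a single bond. C8-N6 drops to a single bond. C8-N9 rises to a double bond. Each of these three pairs of atoms stays bonded, and every hydrogen stays on its own atom.

What is new in the product? `[CH:8]1=[N:9][CH2:3][NH:6]1` holds a ring of four atoms, closed by C3-N6, with its one double bond between C8 and N9. N6 keeps its hydrogen and now stands between two carbons on single bonds.

Counted from the minimum at the reactant end of the path: electronic energies, gas phase, geometries from B3LYP-D3(BJ)/def2-SVP throughout.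

This step's barrier is 38.2 kcal/mol at M06-2X/def2-TZVP and 36.7 kcal/mol at ωB97M-V/def2-TZVP: it moves by -1.5 kcal/mol.

Among the 33 steps of its class computed alike the median move is -1.9 kcal/mol; between -2.3 kcal/mol and -1.4 kcal/mol lie eight of ten: this step lies inside that span.

Add the class's median to a barrier at M06-2X/def2-TZVP: in eight of ten or more of these steps the sum lay within 0.5 kcal/mol of the barrier at ωB97M-V/def2-TZVP; on a next step of the class allow for as much.

For this step too the sum came within the allowance: 36.3 kcal/mol, 0.4 kcal/mol from its barrier at ωB97M-V/def2-TZVP; with nothing added the two barriers lie 1.5 kcal/mol apart; this step is itself among the 33 steps counted.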